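`C[Si](C)(C)[C@H:7]1[CH:9]=[CH:5][O:6]1>>C[Si](C)(C)/[CH:7]=[CH:9]/[CH:5]=[O:6]`

`C[C@@H:7]1[CH:9]=[CH:5][O:6]1>>C/[CH:7]=[CH:9]/[CH:5]=[O:6]`

The two reactions drawn here belong to one class: read from left to right, each is a four-electron ring opening of a 2H-oxete.

Same in the trimethylsilyl member and the methyl member: the reactant is a four-membered ring of one oxygen and three carbons. Going round it: O6, C5, C9, C7, back to O6, with a double bond between C5 and C9, and C7 as the saturated ring carbon, carrying one hydrogen and the group. The one bond that breaks is O6-C7, and the ring opens there. No new bond joins two atoms that were apart. Along the chain, O6-C5 rises to a double bond, C9-C7 rises to a double bond, and C5-C9 drops to a single bond. The changed group sits directly on C7, an atom that loses a bond: the trimethylsilyl member has silicon bonded there, the methyl member a carbon. Each product is an open-chain aldehyde, with O6 as the carbonyl oxygen on C5, and the group on C7 at the chain end, drawn trans across the double bond between C7 and C9.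

Both members' barriers are counted from the reactant at its lowest located minimum; one set of geometries, from the gas phase, serves both media; the numbers compared are electronic energies at B3LYP-D3(BJ)/def2-SVP; at 1.0 kcal/mol or less a gap counts as too close to call.

In the gas phase one finds a barrier of 25.4 kcal/mol for the trimethylsilyl member and of 23.0 kcal/mol for the methyl member; the methyl member's is the lower by 2.4 kcal/mol.

In a conductor-like polarizable continuum model of toluene the barrier is 24.7 kcal/mol for the trimethylsilyl member and 22.2 kcal/mol for the methyl member; between the two lies a gap of 2.5 kcal/mol, the methyl member being the lower.

With the change of medium the trimethylsilyl member's barrier moves by -0.7 kcal/mol and the methyl member's by -0.8 kcal/mol; the gap between the two, counted as the methyl member's barrier less the trimethylsilyl member's, changes from -2.4 kcal/mol to -2.5 kcal/mol, by 0.1 kcal/mol.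

Across 368 counted pairs of 264 reactions in this class, the same change of medium moves a barrier by 1.0 kcal/mol in the median and a pair's gap by 0.2 kcal/mol, sizes without sign; eight of ten gaps move by 0.5 kcal/mol or less; counted over the 296 pairs whose gap is called in the gas phase: the same order in the conductor-like model of toluene in 289, the other order in none, too close to call in 7; this pair is among those counted.

With a further pair of the class in view, take the gap in the gas phase as the estimate of the gap in the conductor-like model of toluene, usually to within 0.5 kcal/mol; a single barrier is another matter: its median move, 1.0 kcal/mol, is at least twice the gap's, 0.2 kcal/mol; these numbers leave aside how near the continuum model comes to the truth.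

This pair's gap moves by 0.1 kcal/mol, within the 0.5 kcal/mol that eight of ten keep; the pair's order holds: the methyl member has the lower barrier in the gas phase and in the conductor-like model of toluene.

How often such an estimate holds was counted on some computed cases of the class; for further cases it may hold less often.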